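`CC(=O)[CH:3]=[N+:6]=[N-:2].COC[CH:5]=[C:8](C)C`

A ring of five reacting atoms, C3, N6, N2, C5 and C8, carries the bond changes of this step: `CC(=O)[CH:3]=[N+:6]=[N-:2].COC[CH:5]=[C:8](C)C>>COC[C@@H:5]1[N:2]=[N:6][C@H:3](C(C)=O)[C:8]1(C)C`. As drawn, from left to right, this step is a 1,3-dipolar cycloaddition of a diazo compound to an alkene. In the diazo partner as drawn, C3 bears one hydrogen and the carbonyl group, N6 bears the formal positive charge, and N2 bears the formal negative charge. In the alkene, C5 bears one hydrogen and the methoxymethyl group, while C8 bears two methyl groups. C3-C8 and N2-C5 are the two new bonds, and they close the ring. C3-N6 drops to a single bond, and C8-C5 drops to a single bond. In the calculated transition state, the carbonyl group on C3 is s-trans to the reacting C3-N6 bond.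

How high is the saddle point of this step? In which kind of energy is that height quoted, and from which zero is it counted? Unless something else is named, barriers are counted from the separated molecules and given in electronic energy, in the gas phase, at ωB97M-V/def2-TZVP//B3LYP-D3(BJ)/def2-SVP. The bare electronic energy is the place to begin, and here the step has a 19.1 kcal/mol barrier in electronic energy above the separated molecules at ωB97M-V/def2-TZVP//B3LYP-D3(BJ)/def2-SVP in the gas phase. The next entry in the sequence is a 20.8 kcal/mol barrier in electronic energy with zero-point energy above the separated molecules at ωB97M-V/def2-TZVP//B3LYP-D3(BJ)/def2-SVP in the gas phase. Thermal terms then lead to a 19.9 kcal/mol barrier in enthalpy above the separated molecules at ωB97M-V/def2-TZVP//B3LYP-D3(BJ)/def2-SVP in the gas phase.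

The free energy of activation is the difference in free energy between the saddle point and its starting point, with enthalpy and the temperature-weighted entropy both counted. For this step the calculation arrives at a 35.7 kcal/mol barrier in free energy (harmonic, 1 atm) above the separated molecules at ωB97M-V/def2-TZVP//B3LYP-D3(BJ)/def2-SVP in the gas phase. The treatment of low modes brings a 35.5 kcal/mol barrier in free energy (low modes after Grimme, 1 atm) above the separated molecules at ωB97M-V/def2-TZVP//B3LYP-D3(BJ)/def2-SVP in the gas phase. The standard state comes in last, and the harmonic treatment then yields a 33.8 kcal/mol barrier in free energy (harmonic, 1 M) above the separated molecules at ωB97M-V/def2-TZVP//B3LYP-D3(BJ)/def2-SVP in the gas phase. The corresponding figure with the Grimme treatment is a 33.6 kcal/mol barrier in free energy (low modes after Grimme, 1 M) above the separated molecules at ωB97M-V/def2-TZVP//B3LYP-D3(BJ)/def2-SVP in the gas phase.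

From where is the climb counted? Up to this point the zero has been the separated molecules. The two partners also form a complex, the minimum at the reactant end of the path, and from that zero the step has a 27.6 kcal/mol barrier in electronic energy above the complex of the two partners at ωB97M-V/def2-TZVP//B3LYP-D3(BJ)/def2-SVP in the gas phase. The same complex serves as the zero for a 30.8 kcal/mol barrier in free energy (harmonic, 1 M) above the complex of the two partners at ωB97M-V/def2-TZVP//B3LYP-D3(BJ)/def2-SVP in the gas phase. Counted from the complex of the two partners the barrier in electronic energy at B3LYP-D3(BJ)/def2-SVP in the gas phase is 11.6 kcal/mol higher than counted from the separated molecules. One caution: in a basis of this size each partner borrows the other's basis functions once the two are close, which lowers the complex and the transition state by a few kcal/mol against the separated molecules (basis-set superposition).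

Where does the step lead? The path closes with a reaction energy that comes to -15.5 kcal/mol in electronic energy between the minima at the two ends of the path at B3LYP-D3(BJ)/def2-SVP in the gas phase. The step has a reaction energy that comes to -24.2 kcal/mol in electronic energy between the minima at the two ends of the path at ωB97M-V/def2-TZVP//B3LYP-D3(BJ)/def2-SVP in the gas phase.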